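Which bonds have to be made and broken in `CC(=O)O[CH:8]=[C:3](C)C.C[C:1](=[O:2])[O:10][OH:7]>>CC(=O)O[C@@H:8]1[C:3](C)(C)[O:7]1.C[C:1]([OH:2])=[O:10]`, and how large is the barrier of this step?

The step drawn here, read from left to right, is an epoxidation of an alkene by a peracid (the Prilezhaev reaction).

Three bonds have to be made: C8-O7, C3-O7 and H7-O2. Two have to be broken: O7-H7 and O7-O10. Three further bonds keep both of their atoms and change in order: C8-C3 drops to a single bond, C1-O2 drops to a single bond, and O10-C1 rises to a double bond.

Take the two molecules one at a time. The alkene is `CC(=O)O[CH:8]=[C:3](C)C`. C8 carries one hydrogen and an acetoxy group, attached through its ester oxygen. C3 carries two methyl groups and no hydrogen. The acetoxy group keeps all of its own bonds as drawn, and so do the methyl groups. The peracid is `C[C:1](=[O:2])[O:10][OH:7]`. Its chain starts from a methyl group on C1, which holds O2 by a double bond and O10 by a single bond. O10 is joined to O7, and O7 bears H7.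

Now read the changes on the peracid's oxygens. O7 gives up both of its partners, O10 and H7, and ends up bonded to C8 and C3. H7 ends up on O2, the carbonyl oxygen of the peracid. O10, which held O7, becomes the carbonyl oxygen of the new acid, so the two oxygens on C1 trade roles.

New on the right is a three-membered ring of C8, C3 and O7 in `CC(=O)O[C@H:8]1[O:7][C:3]1(C)C`, with the hydrogen and the acetoxy group on C8 and the two methyl groups on C3. Beside it stands acetic acid, `C[C:1](=[O:10])[OH:2]`, with the former H7 on O2.

B3LYP-D3(BJ)/def2-SVP for energies, geometries and harmonic frequencies alike, ideal gases at 298.15 K and 1 atm each; in this class two molecules meet at the saddle point, and barriers count from the separated molecules. Added here are the changes in zero-point energy and thermal enthalpy and the entropy term, which is minus the temperature times the change in entropy. A correction of +10.7 kcal/mol leads from 9.2 kcal/mol in electronic energy to 19.9 kcal/mol in free energy. The entropy term alone comes to +11.0 kcal/mol: at the saddle point two molecules move as one unit, and free motion has turned into vibration. In the 177 reactions counted for this class the median correction is +10.8 kcal/mol, four in five from +10.2 kcal/mol to +11.8 kcal/mol; here it lies inside that range. A margin of 1.0 kcal/mol around the electronic barrier plus 10.8 kcal/mol took in at least four in five of these reactions: keep it for a further reaction. 9.2 kcal/mol plus 10.8 kcal/mol makes 20.0 kcal/mol; computed: 19.9 kcal/mol; the gap, 0.1 kcal/mol, lies inside the margin.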